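`C[c:7]1[n:5][n:9][n:4](-c2c(F)c(F)c(F)c(F)c2F)[n:6]1`

What happens to this tetrazole when it gives off dinitrogen, and how high is the barrier on the way?

Good question. The place to begin is with two bonds, C7-N5 and N4-N9, in the reaction as drawn: `C[c:7]1[n:5][n:9][n:4](-c2c(F)c(F)c(F)c(F)c2F)[n:6]1>>C[C:7]#[N+:6][N-:4]c1c(F)c(F)c(F)c(F)c1F.[N:5]#[N:9]`. Both of these bonds break. C7-N6 and N9-N5 remain, and on the right each of them is drawn as a triple bond.

Let us read the left-hand structure slowly. The tetrazole is a five-membered ring with four nitrogens and one carbon. Going round it, C7 is bonded to N5, N5 to N9, N9 to N4, N4 to N6, and N6 to C7. A methyl group stands on C7, and a pentafluorophenyl ring stands on N4. Now cut the two bonds named above. N5 and N9 are then joined only to each other, and they are the dinitrogen on the right. C7, N6 and N4 remain as a chain, with the methyl group at one end and the pentafluorophenyl ring at the other. As drawn on the right, that chain carries a positive formal charge on N6 and a negative formal charge on N4.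

The step drawn here, read from left to right, is a loss of dinitrogen from a 2,5-disubstituted tetrazole to a nitrile imine.

Several things are open, and the path will settle them. Where on the path does the transition state lie? Do C7-N5 and N4-N9 change together, or one after the other? How high is the barrier? And does the path make any stop on the way?

Two conventions before we set out. The level is B3LYP-D3(BJ)/def2-SVP in the gas phase and the energies are given in electronic energy, unless something else is named; a barrier is counted from the minimum at the reactant end of the path. Also, by bond order is meant the Wiberg bond order in the IAO basis.

Now we walk from the reactant end, keeping our eyes on the two ring bonds that have to break. 2% into the stretch of the path in which the bonds change, the electronic energy at B3LYP-D3(BJ)/def2-SVP in the gas phase stands at 8.8 kcal/mol above the minimum at the reactant end of the path; C7-N5 is 1.38 Å long (bond order 1.26), N4-N9 is 1.43 Å long (1.14).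

Next comes the matter of sequence between those two ring bonds. Along the path C7-N5 lags behind N4-N9. Each bond has its own midway mark on the stretch, and both marks can be placed. N4-N9 is half changed at 32% of the stretch of the path in which the bonds change, and C7-N5 is half changed at 57% of that stretch.

Then we reach the top of the climb. The transition state lies at 61% of that stretch. Judged by how far the bond changes have come, the transition state is late. The transition state carries a barrier in electronic energy above the minimum at the reactant end of the path at B3LYP-D3(BJ)/def2-SVP in the gas phase that comes to 32.5 kcal/mol. Beside it stands a barrier in electronic energy above the minimum at the reactant end of the path at ωB97M-V/def2-TZVP//B3LYP-D3(BJ)/def2-SVP in the gas phase that comes to 40.6 kcal/mol. As for stops along the way, the path runs in one stage.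

Past the top, look again at the same two ring bonds and see what remains of each. 73% into the stretch of the path in which the bonds change, the electronic energy at B3LYP-D3(BJ)/def2-SVP in the gas phase stands at 29.9 kcal/mol above the minimum at the reactant end of the path; C7-N5 is 1.97 Å long (bond order 0.30), N4-N9 is 2.27 Å long (0.19). The point at 73% of that stretch is not the path's end: its energy stands 18.6 kcal/mol above the minimum at the product end of the path. The calculation gives a reaction energy of 11.3 kcal/mol in electronic energy between the minima at the two ends of the path at B3LYP-D3(BJ)/def2-SVP in the gas phase.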